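In `COC(=O)[C:3]1=[CH:4][C@@H:2]2[C@](C)(C=O)C[C@H:7]1[O:5][C:8]2=O>>COC(=O)[C:3]1=[CH:7]C[C@@](C)(C=O)[CH:2]=[CH:4]1.O=[C:8]=[O:5]`, C3 carries the methyl ester group and a double bond to C4, which bears one hydrogen. C2 also bears one hydrogen and is bonded to C4, to C8 and to a ring carbon with no hydrogen, which holds a methyl group and a formyl group. A methylene carbon joins that carbon to C7. C7 bears one hydrogen and is bonded to C3 and to O5. O5 is bonded to C8, a carbonyl carbon, which closes the cyclic ester back onto C2. The all-carbon ring of the starting material has six atoms.

In the reaction, C2-C8 breaks and C7-O5 breaks. C8 leaves with O5 and its carbonyl oxygen as carbon dioxide, in which O5-C8 rises to a double bond. In the ring left behind, C2-C4 rises to a double bond, C3-C7 rises to a double bond and C4-C3 drops to a single bond. C2 and C7 end as alkene carbons with one hydrogen each.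

As drawn, this reaction is a retro-Diels-Alder loss of carbon dioxide from the bicyclic adduct of a 2-pyrone and an alkene; a card (a summary in numbers, counted over reactions of one class) of that class is counted over 30 such reactions that we have computed ourselves; without exception they start from the adduct of 2-pyrone or methyl 2-pyrone-5-carboxylate and a 1,1-disubstituted alkene. Measured from the minimum at the reactant end of the path, every barrier here is an electronic energy at ωB97M-V/def2-TZVP//B3LYP-D3(BJ)/def2-SVP in the gas phase. The barriers on the card centre on a median of 38.0 kcal/mol and, for eight of ten, stay between 35.9 kcal/mol and 39.7 kcal/mol. Estimating each member by the median of all the others gives a mean absolute error of 1.2 kcal/mol, and 80% of the members come out within two kcal/mol. Left out in its turn, this reaction is given 38.1 kcal/mol. This reaction's own calculation finds a barrier of 36.6 kcal/mol. This barrier lies inside the span in which eight of ten of the card's barriers lie. Estimate and calculation lie 1.5 kcal/mol apart, the estimate too high; on the mean the card errs by 1.2 kcal/mol, so this miss is about as large. At the saddle point, C2-C8 measures 1.77 Å to 1.84 Å in eight of ten of the card's reactions, 1.81 Å by the card's estimate and 1.82 Å in the calculation; C7-O5 measures 2.11 Å to 2.23 Å in eight of ten of the card's reactions, 2.16 Å by the card's estimate and 2.16 Å in the calculation.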